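At the reactant end of the path, the bonds are those of the two partners as drawn. The reaction runs `COC(=O)[N-:9]/[N+:3](C)=[N:5]/C.N#CC[C:6]#[CH:2]>>COC(=O)[N:9]1[N:3](C)[N:5](C)[CH:2]=[C:6]1CC#N`. As drawn, from left to right, this step is a 1,3-dipolar cycloaddition of an azimine to an alkyne. The azimine `COC(=O)[N-:9]/[N+:3](C)=[N:5]/C` is a chain of three nitrogen atoms. N9 stands at one end of the chain, bears the negative formal charge and carries the methoxycarbonyl group. N3 stands in the middle, bears the positive formal charge and carries a methyl group. N5 stands at the other end, carries a methyl group and is joined to N3 by a double bond. The alkyne `N#CC[C:6]#[CH:2]` has a triple bond between C2 and C6. C2 is the terminal carbon and bears a hydrogen atom, and C6 carries a methylene group that bears the cyano group. The two end nitrogen atoms of the chain are the ones that bond to the alkyne carbons. Two bonds form, N5-C2 and N9-C6. N5-N3 drops to a single bond, and C2-C6 is drawn as a double bond on the product side. The product `COC(=O)N1C(CC#N)=CN(C)N1C` holds a five-membered ring of three nitrogen atoms and two carbon atoms, and it carries no formal charge.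

Energies and bond orders enter from here on. The level is B3LYP-D3(BJ)/def2-SVP in the gas phase, the energies are given in electronic energy and a barrier is counted from the complex of the two partners, unless something else is named. Charges are IAO charges and bond orders are Wiberg bond orders in the IAO basis. The atoms to look at are N5 with C2 and N9 with C6. Once 2% of the stretch of the path in which the bonds change lies behind, the electronic energy at B3LYP-D3(BJ)/def2-SVP in the gas phase has come to 6.8 kcal/mol above the complex of the two partners; N5-C2 measures 2.56 Å (bond order 0.07), N9-C6 measures 2.56 Å (0.06).

Where does the transition state lie? The transition state comes at 42% of the stretch of the path in which the bonds change. How high is the barrier there? The calculation gives a barrier of 14.7 kcal/mol at B3LYP-D3(BJ)/def2-SVP in the gas phase, in electronic energy, above the complex of the two partners. Beside it stands a barrier of 18.9 kcal/mol at ωB97M-V/def2-TZVP//B3LYP-D3(BJ)/def2-SVP in the gas phase, in electronic energy, above the complex of the two partners. How far have the two forming bonds come at the transition state? Early or late is judged here by the bond orders: on average the two forming bonds have come 31% of their way at the transition state (early under 40%, late over 60%), which makes it early; the place on the way, in per cent of the stretch, is a second measure. Along the path the bonds change in one stage.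

The atoms to look at once more are N5, C2, N9 and C6. Once 96% of the stretch of the path in which the bonds change lies behind, the electronic energy at B3LYP-D3(BJ)/def2-SVP in the gas phase has come to 34.1 kcal/mol below the complex of the two partners; N5-C2 measures 1.48 Å (bond order 1.05), N9-C6 measures 1.59 Å (0.91). At 96% of that stretch the path is not yet at its end: the energy there lies 19.0 kcal/mol above the minimum at the product end of the path. The step has a reaction energy of -53.1 kcal/mol at B3LYP-D3(BJ)/def2-SVP in the gas phase, in electronic energy, between the minima at the two ends of the path.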